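`C[Si](C)(C)[C@:11]12[CH:7]=[CH:6][C@H:1]([O:3][C:10]1=O)[C:9](C(F)F)=[CH:8]2`

A: Start with the groups on the drawing. C11 carries the trimethylsilyl group, C1 carries a hydrogen, and C9, next to C1, carries the difluoromethyl group.

B: And the step itself?

A: It runs `C[Si](C)(C)[C@:11]12[CH:7]=[CH:6][C@H:1]([O:3][C:10]1=O)[C:9](C(F)F)=[CH:8]2>>C[Si](C)(C)[c:11]1[cH:7][cH:6][cH:1][c:9](C(F)F)[cH:8]1.O=[C:10]=[O:3]`.

B: Which bonds go?

A: C11-C10 breaks and C1-O3 breaks, so the lactone bridge leaves as carbon dioxide and the six-membered carbon ring stays behind with both groups on it.

B: What kind of reaction is that?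

A: The step drawn here, read from left to right, is a retro-Diels-Alder loss of carbon dioxide from the bicyclic adduct of a 2-pyrone and an alkyne.

B: What would one expect from the structures alone?

A: The forecaster reasoned that the silyl group on C11 would weaken C11-C10. The difluoromethyl group on C9 should polarize the diene part and lower the barrier somewhat. The forecaster pictured the ring delocalising already at the saddle point. The forecaster reasoned that the new benzene ring and the very stable carbon dioxide should pull the reaction energy strongly below zero.

B: How high is the climb?

A: Barriers are counted from the reactant at its lowest located minimum; unless something else is named they are given in electronic energy, in the gas phase, at ωB97M-V/def2-TZVP//B3LYP-D3(BJ)/def2-SVP. The calculation gives a barrier in electronic energy above the reactant at its lowest located minimum at ωB97M-V/def2-TZVP//B3LYP-D3(BJ)/def2-SVP in the gas phase that comes to 19.2 kcal/mol.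

B: The blind forecast of 27.0 kcal/mol for the barrier in electronic energy above the reactant at its lowest located minimum at ωB97M-V/def2-TZVP//B3LYP-D3(BJ)/def2-SVP in the gas phase was 7.8 kcal/mol too high. Now the other kinds of energy.

A: Zero-point energy is the vibrational energy that a molecule keeps even in its lowest state. With it, the step has a barrier in electronic energy with zero-point energy above the reactant at its lowest located minimum at ωB97M-V/def2-TZVP//B3LYP-D3(BJ)/def2-SVP in the gas phase that comes to 17.6 kcal/mol. For enthalpy the step shows a barrier in enthalpy above the reactant at its lowest located minimum at ωB97M-V/def2-TZVP//B3LYP-D3(BJ)/def2-SVP in the gas phase that comes to 17.7 kcal/mol. The free-energy figure is a barrier in free energy (harmonic, 1 atm) above the reactant at its lowest located minimum at ωB97M-V/def2-TZVP//B3LYP-D3(BJ)/def2-SVP in the gas phase that comes to 17.3 kcal/mol.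

B: And the low modes?

A: Their treatment brings a barrier in free energy (low modes after Grimme, 1 atm) above the reactant at its lowest located minimum at ωB97M-V/def2-TZVP//B3LYP-D3(BJ)/def2-SVP in the gas phase that comes to 17.4 kcal/mol.

B: The standard state?

A: The molar choice brings a barrier in free energy (harmonic, 1 M) above the reactant at its lowest located minimum at ωB97M-V/def2-TZVP//B3LYP-D3(BJ)/def2-SVP in the gas phase that comes to 17.3 kcal/mol.

B: What do other levels make of the same geometries?

A: The barrier in electronic energy above the reactant at its lowest located minimum in the gas phase, always with the saddle point and the minima on both sides as optimised at B3LYP-D3(BJ)/def2-SVP, comes to 14.3 kcal/mol at B3LYP-D3(BJ)/def2-SVP, 17.9 kcal/mol at ωB97X-D/6-311+G(d,p), 19.6 kcal/mol at ωB97X-D/def2-SVP, 18.3 kcal/mol at ωB97X-D/def2-TZVP and 19.2 kcal/mol at ωB97M-V/def2-TZVP.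

B: Measured against the geometry's own level?

A: In electronic energy in the gas phase, the change from B3LYP-D3(BJ)/def2-SVP to ωB97X-D/6-311+G(d,p)//B3LYP-D3(BJ)/def2-SVP raises the barrier, counted from the reactant at its lowest located minimum, by 3.6 kcal/mol. Next, in electronic energy in the gas phase, the change from B3LYP-D3(BJ)/def2-SVP to ωB97X-D/def2-SVP//B3LYP-D3(BJ)/def2-SVP raises the barrier, counted from the reactant at its lowest located minimum, by 5.3 kcal/mol. Finally, in electronic energy in the gas phase, the change from B3LYP-D3(BJ)/def2-SVP to ωB97X-D/def2-TZVP//B3LYP-D3(BJ)/def2-SVP raises the barrier, counted from the reactant at its lowest located minimum, by 4.0 kcal/mol.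

B: Where does the step lead?

A: The path ends with a reaction energy of -47.2 kcal/mol in electronic energy between the minima at the two ends of the path at ωB97M-V/def2-TZVP//B3LYP-D3(BJ)/def2-SVP in the gas phase. The geometry's level has a reaction energy of -53.3 kcal/mol in electronic energy between the minima at the two ends of the path at B3LYP-D3(BJ)/def2-SVP in the gas phase. The calculation also finds a reaction energy of -43.1 kcal/mol in electronic energy between the separate, relaxed molecules of the two sides at ωB97M-V/def2-TZVP//B3LYP-D3(BJ)/def2-SVP in the gas phase.

B: The blind forecast of -52.0 kcal/mol for the reaction energy in electronic energy between the separate, relaxed molecules of the two sides at ωB97M-V/def2-TZVP//B3LYP-D3(BJ)/def2-SVP in the gas phase was 8.9 kcal/mol too low.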